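`C[C:6]#[N+:8][S-:9].C[C:4](c1ncco1)=[O:7]>>C[C:6]1=[N:8][S:9][C@@:4](C)(c2ncco2)[O:7]1`

`[CH:6]#[N+:8][S-:9].C[C:4](c1ncco1)=[O:7]>>C[C@:4]1(c2ncco2)[S:9][N:8]=[CH:6][O:7]1`

Taken from left to right as drawn, the one reaction is a 1,3-dipolar cycloaddition of a nitrile sulfide to a carbonyl group and so is the other.

Same in the methyl member and the hydrogen member: the ketone on the left-hand side, with C4 double-bonded to O7 and carrying a methyl group and an oxazole ring. Its partner is a nitrile sulfide, the chain C6, N8, S9, with a triple bond between C6 and N8, a plus charge on N8 and a minus charge on S9. Each right-hand side is one neutral molecule with a new five-membered ring. Ring order: C6, N8, S9, C4, O7, back to C6. New bonds, the same in both members: C6-O7 forms and S9-C4 forms. No bond between the labelled atoms is lost outright, but O7-C4 drops to a single bond, and C6-N8 is triple on the left and double on the right. The charges on N8 and S9 are gone. The one change between the members is the group on C6: a methyl group in the methyl member, a hydrogen in the hydrogen member. On the left-hand side it stands on the nitrile carbon C6, bonded to N8. On the right-hand side it stands on that same atom, now a ring carbon between N8 and O7. Note for later: on both sides, that group is directly on an atom whose bonds change. The methyl group on C4 is a separate one, present in both members.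

Lower means more negative or less positive, and a lower member is named only where the two differ by more than 1.0 kcal/mol; the same structures, those optimised in the gas phase, are used in both media; what is compared throughout is the electronic reaction energy at B3LYP-D3(BJ)/def2-SVP; either member's reaction energy is a difference between the separate, relaxed molecules of the two sides: right-hand side less left-hand side.

In the gas phase, -30.2 kcal/mol is computed as the reaction energy of the methyl member, -31.6 kcal/mol as that of the hydrogen member: the hydrogen member is lower in reaction energy by 1.4 kcal/mol.

For the reaction energy in a conductor-like polarizable continuum model of toluene the calculation returns -26.8 kcal/mol for the methyl member and -29.1 kcal/mol for the hydrogen member; the two differ by 2.3 kcal/mol, with the hydrogen member the lower.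

On paper, the hydrogen member's reaction forwards and the methyl member's backwards add up to an exchange, whose energy is the hydrogen member's reaction energy less the methyl member's.

The shifts from the gas phase to the conductor-like model of toluene are +3.4 kcal/mol (the methyl member) and +2.5 kcal/mol (the hydrogen member); the difference was -1.4 kcal/mol and becomes -2.3 kcal/mol: a change of 0.9 kcal/mol.

For this class the count runs over 38 pairs, which draw on 36 reactions: signs aside, the median is 2.4 kcal/mol for a reaction energy's shift and 0.9 kcal/mol for a difference's change, and 1.4 kcal/mol bounds the change in eight pairs out of ten; 31 pairs can be ranked in the gas phase, and in the conductor-like model of toluene the ranking is unchanged in 29, reversed in none and lost, as too close, in 2; that count includes this pair.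

On a further pair from this class, take the difference in the conductor-like model of toluene to be its value in the gas phase: within 1.4 kcal/mol of that value eight times out of ten; the lower member stays the lower in 29 of 31 pairs that can be ranked; one reaction energy alone shifts by 2.4 kcal/mol in the median, at least double the 0.9 kcal/mol of a difference; what is measured is the change of medium, not the error of the continuum model.

Held against that rule, this pair's difference changes by 0.9 kcal/mol, within the rule's 1.4 kcal/mol; the hydrogen member stays the lower member, in the gas phase and in the conductor-like model of toluene.

How often such an estimate holds was counted on some computed cases of the class; for further cases it may hold less often.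

B3LYP-D3(BJ)/def2-SVP puts the gas-phase reaction energies too high: on the same geometries ωB97M-V/def2-TZVP gives -37.5 kcal/mol for the methyl member and -38.7 kcal/mol for the hydrogen member.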